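The dipole `[CH:8]#[N+:6][S-:9]` is a chain of three heavy atoms: C8 carries one hydrogen, N6 stands in the middle with the formal positive charge, and S9 at the other end has the formal negative charge. In propene, `[CH2:2]=[CH:1]C`, C1 bears the methyl group and C2 is an unsubstituted methylene end. The drawn change joins the two ends of the chain to the two alkene carbons: C8-C1 forms, S9-C2 forms, the triple bond C8-N6 becomes a double bond, and C1-C2 drops to a single bond. The product `C[C@H]1C=NSC1` is a five-membered ring with a carbon-nitrogen double bond next to the ring sulfur.

From these structures the forecaster reasoned that the dipole would be very reactive and the alkene unactivated. The methyl group should add a small cost at the forming C8-C1 bond and should also raise the donor character of the alkene. The forecaster expected these two effects to cancel roughly. The barrier should therefore stay close to that of an unsubstituted alkene with this dipole and should be low. For the overall energy change the forecaster argued that two pi bonds would be traded for two sigma bonds. The high-energy dipole should also release a great deal of energy on becoming a normal cyclic sulfenimine. The cycloadduct should therefore lie strongly below the separated reactants.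

In what follows, barriers are counted from the separated molecules; unless something else is named they are given in electronic energy, in the gas phase, at ωB97M-V/def2-TZVP//B3LYP-D3(BJ)/def2-SVP. The calculation finds a barrier of 9.9 kcal/mol in electronic energy above the separated molecules at ωB97M-V/def2-TZVP//B3LYP-D3(BJ)/def2-SVP in the gas phase. As for the height of the saddle point, the blind forecast of 10.0 kcal/mol for the barrier in electronic energy above the separated molecules at ωB97M-V/def2-TZVP//B3LYP-D3(BJ)/def2-SVP in the gas phase was 0.1 kcal/mol too high, which counts as a hit. Closing the ring comes with a reaction energy of -53.2 kcal/mol in electronic energy between the separate, relaxed molecules of the two sides at ωB97M-V/def2-TZVP//B3LYP-D3(BJ)/def2-SVP in the gas phase. The blind forecast of -52.0 kcal/mol for the reaction energy in electronic energy between the separate, relaxed molecules of the two sides at ωB97M-V/def2-TZVP//B3LYP-D3(BJ)/def2-SVP in the gas phase was 1.2 kcal/mol too high, which counts as a hit.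

The two partners also form a complex, a minimum of its own, and from there the climb to the same saddle point is a barrier of 13.5 kcal/mol in electronic energy above the complex of the two partners at ωB97M-V/def2-TZVP//B3LYP-D3(BJ)/def2-SVP in the gas phase. Counted from the complex of the two partners the barrier in electronic energy at B3LYP-D3(BJ)/def2-SVP in the gas phase is 4.7 kcal/mol higher than counted from the separated molecules. The depth of the complex is no sharp number here: in a double-zeta basis close partners borrow each other's basis functions, and that lowers both the complex and the transition state by a few kcal/mol against the separated molecules.

The method is the next thing to vary, with the geometries left in place. On the geometries optimised at B3LYP-D3(BJ)/def2-SVP, the saddle point's and those of the minima on both sides, the barrier in electronic energy above the separated molecules in the gas phase comes to 5.5 kcal/mol at B3LYP-D3(BJ)/def2-SVP, 8.7 kcal/mol at M06-2X/6-31G(d), 10.6 kcal/mol at M06-2X/def2-TZVP, 4.7 kcal/mol at PBE0-D3(BJ)/def2-SVP and 9.9 kcal/mol at ωB97M-V/def2-TZVP. Set against B3LYP-D3(BJ)/def2-SVP, M06-2X/6-31G(d)//B3LYP-D3(BJ)/def2-SVP raises the barrier, counted from the separated molecules, by 3.2 kcal/mol, both in electronic energy in the gas phase. Next, set against B3LYP-D3(BJ)/def2-SVP, M06-2X/def2-TZVP//B3LYP-D3(BJ)/def2-SVP raises the barrier, counted from the separated molecules, by 5.1 kcal/mol, both in electronic energy in the gas phase. Last in this series, set against B3LYP-D3(BJ)/def2-SVP, PBE0-D3(BJ)/def2-SVP//B3LYP-D3(BJ)/def2-SVP moves the barrier, counted from the separated molecules, by 0.8 kcal/mol, which counts as about the same, both in electronic energy in the gas phase.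

A continuum around the molecules is the final setting to vary. Going from the gas phase to a conductor-like polarizable continuum model of acetonitrile at B3LYP-D3(BJ)/def2-SVP, in electronic energy, raises the barrier, counted from the separated molecules, by 2.4 kcal/mol, and going from the gas phase to the SMD (solvation model based on density) continuum model of acetonitrile at B3LYP-D3(BJ)/def2-SVP, in electronic energy, raises the barrier, counted from the separated molecules, by 2.1 kcal/mol. For the other solvent, going from the gas phase to a conductor-like polarizable continuum model of toluene at B3LYP-D3(BJ)/def2-SVP, in electronic energy, raises the barrier, counted from the separated molecules, by 1.3 kcal/mol, and going from the gas phase to the SMD (solvation model based on density) continuum model of toluene at B3LYP-D3(BJ)/def2-SVP, in electronic energy, raises the barrier, counted from the separated molecules, by 1.2 kcal/mol.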